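Bonds to make and break, reading `C[c:7]1[n:4][n:6][cH:2][n:10][n:8]1.C[C:5](C(F)(F)F)=[CH2:11]>>C[C@:7]12[N:4]=[N:6][C@H:2]([N:10]=[N:8]1)[CH2:11][C@:5]2(C)C(F)(F)F` from left to right: C7-C5 forms and C2-C11 forms. Nothing breaks outright. Every other change is a change of bond order, so the atom count of the product is simply that of the two partners.

Note to self, go round the ring by hand: C7, N4, N6, C2, N10, N8, a six-membered ring of two carbons and four nitrogens. C7 carries a methyl group and C2 carries a hydrogen. These two carbons stand opposite each other in the ring, three bonds apart either way, so a two-carbon unit can bridge them.

That unit is the alkene. C5 carries a methyl group and a trifluoromethyl group, and C11 is a methylene end. The pairing as drawn is C5 with C7 and C11 with C2: the carbon with two substituents meets the ring carbon with the methyl group, and the methylene end meets the ring carbon with the hydrogen.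

Now the bookkeeping. C5-C11 drops to a single bond. In the ring, C7-N4, C7-N8, N6-C2 and N10-C2 each drop to a single bond, while N4-N6 rises to a double bond and N8-N10 rises to a double bond.

The product is a cage. C7 and C2 are joined by three bridges, N4-N6, N8-N10 and C5-C11, each two atoms long, and three six-membered rings share those two carbons. All four nitrogens stay in it, and no hydrogen moves: C11 keeps its two and C2 keeps its one. C7 and C5 are neighbours with no hydrogen on either. C7 holds its methyl group and two nitrogens, and C5 holds its methyl group, its trifluoromethyl group and C11.

Both new bonds belong to this one step. How high is its barrier?

Energies are electronic, at B3LYP-D3(BJ)/def2-SVP; the barrier is counted from the complex of the two partners; each number in a solvent rests on single points at the gas-phase geometries and is set against the gas phase; 0.5 kcal/mol or less counts as about the same. The calculation finds a barrier of 21.5 kcal/mol in the gas phase. In the conductor-like model acetonitrile lowers the barrier by 1.6 kcal/mol and toluene lowers it by 0.8 kcal/mol. In SMD acetonitrile lowers the barrier by 0.5 kcal/mol and toluene raises it by 0.9 kcal/mol: the first counts as about the same as in the gas phase. The two continuum models part most for toluene: SMD gives a barrier 1.7 kcal/mol higher than the conductor-like model. Charges are IAO charges. The labelled atoms are, as drawn, the ring carbons C7 and C2, the ring nitrogens N4, N6, N8 and N10, and the alkene carbons C5 and C11; at them C7-C5 and C2-C11 form, C5-C11, C7-N4, C7-N8, N6-C2 and N10-C2 drop to single bonds, and N4-N6 and N8-N10 rise to double bonds. The labelled atoms bear about as much charge, whatever its sign, at the transition state as at the reactant end of the path. In every 100 steps computed alike whose labelled atoms bear about as much charge, signs aside, at the transition state, acetonitrile in the conductor-like model lowers the barrier in 51, raises it in 16 and leaves it about the same in 33: this step belongs to the 51 with the lower barrier; in SMD acetonitrile leaves this step's barrier about the same.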